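`CC[CH:5]=[N+:6]=[N-:9].C[C:2]([N+](=O)[O-])=[CH2:8]`

Five atoms make up the ring in which the bonds change at the saddle point: C5, N6 and N9 come from the diazo compound `CC[CH:5]=[N+:6]=[N-:9]`, C2 and C8 from the nitroalkene `C[C:2]([N+](=O)[O-])=[CH2:8]`. The two ends of the diazo unit meet the two carbons of the alkene. C5-C2 forms, and N9-C8 forms as the other new bond. Within the alkene, C2-C8 drops to a single bond. C5-N6 drops to a single bond too. The product is `CC[C@@H:5]1[N:6]=[N:9][CH2:8][C@:2]1(C)[N+](=O)[O-]`, in which C5 carries the ethyl group and C2 carries both the methyl and the nitro group.

For someone who only wants to know what climb this ring closure asks for, one question comes up at once. A computed barrier always belongs to some level of theory, so how does the number for this one saddle point differ from level to level? To keep the comparison clean, the structures were optimised once, at B3LYP-D3(BJ)/def2-SVP, and every other level is an energy evaluation on those structures. A word on conventions: barriers are counted from the separated molecules; unless something else is named they are given in electronic energy, in the gas phase, at B3LYP-D3(BJ)/def2-SVP.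

The shifts come before the barriers, with the geometry's own level as the starting point each time. Take away the dispersion term and change the basis set: in electronic energy in the gas phase, the change from B3LYP-D3(BJ)/def2-SVP to B3LYP/6-31G(d)//B3LYP-D3(BJ)/def2-SVP raises the barrier, counted from the separated molecules, by 7.5 kcal/mol. With the dispersion term kept, in electronic energy in the gas phase, the change from B3LYP-D3(BJ)/def2-SVP to B3LYP-D3(BJ)/6-31G(d)//B3LYP-D3(BJ)/def2-SVP lowers the barrier, counted from the separated molecules, by 1.2 kcal/mol. For the triple-zeta basis set, in electronic energy in the gas phase, the change from B3LYP-D3(BJ)/def2-SVP to B3LYP-D3(BJ)/def2-TZVP//B3LYP-D3(BJ)/def2-SVP raises the barrier, counted from the separated molecules, by 3.6 kcal/mol. Two other functionals remain. For one of them, in electronic energy in the gas phase, the change from B3LYP-D3(BJ)/def2-SVP to M06-2X/6-311+G(d,p)//B3LYP-D3(BJ)/def2-SVP raises the barrier, counted from the separated molecules, by 2.1 kcal/mol. For the other, in electronic energy in the gas phase, the change from B3LYP-D3(BJ)/def2-SVP to PBE0-D3(BJ)/def2-SVP//B3LYP-D3(BJ)/def2-SVP moves the barrier, counted from the separated molecules, by 0.9 kcal/mol, which counts as about the same.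

What, then, are the barriers themselves for this ring closure? Set side by side, keeping the structures of the saddle point and of the minima on both sides as B3LYP-D3(BJ)/def2-SVP gave them, the barrier in electronic energy above the separated molecules in the gas phase is 4.4 kcal/mol at B3LYP-D3(BJ)/def2-SVP, 11.9 kcal/mol at B3LYP/6-31G(d), 3.2 kcal/mol at B3LYP-D3(BJ)/6-31G(d), 7.9 kcal/mol at B3LYP-D3(BJ)/def2-TZVP, 6.4 kcal/mol at M06-2X/6-311+G(d,p) and 3.5 kcal/mol at PBE0-D3(BJ)/def2-SVP.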